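The bonds in question belong to this gold cation: `[Au+:2]<-1(<-[C:3](C)#[C:1]1c1cc(C2CCC(=O)NN=2)ccc1[NH2:5])<-[P:4](C1CCCCC1)(c1ccccc1-c1c(OC)cccc1OC)C1CCCCC1>>[Au:2](<-[P:4](c1c(cccc1)-c1c(cccc1OC)OC)(C1CCCCC1)C1CCCCC1)[C:1]1c2cc(ccc2[NH2+:5][C:3]=1C)C1CCC(NN=1)=O`. As drawn, C3-N5 forms while Au2-C3 breaks. The geometries and energies were obtained with a neural network potential, OrbMol v2. An arrow marks a ligand atom that lends electrons to the metal, and arrows from neighbouring carbons stand together for one side-on hold. The ligands of Au2 at the start include a dimethoxybiphenylyl dicyclohexylphosphine. The other ligand is the alkyne C1-C3, which carries a methyl group on C3 and a benzene ring on C1. The ring carbon next to that attachment holds the amino nitrogen N5, and a dihydropyridazinone ring sits para to N5. The step is the closure of a five-membered ring by a neighbouring heteroatom on a gold-bound alkyne. The whole holds one positive charge overall, with no counterion.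

The forecaster saw the structures, the type of step, the method and a remark on the start, and no number. The forecaster took the cationic gold centre to pull electron density from the alkyne and make C3 electrophilic, with the methyl group there helping to carry developing positive charge, and it pictured gold slipping toward a firm sigma bond to C1 as N5 approached. Against the ring closure it set the endo mode, which demanded a strong bend of the alkyne and a strained approach of nitrogen to C3, the weakening of the aniline nitrogen by its ring and by the electron-poor heterocycle para to it, and an ammonium-like product left with no base to take a proton. In favour it counted the tether, which held the nucleophile near the activated alkyne, and, mistakenly, aromatic character gained by the forming ring, which does not become aromatic in this step because N5 is left with no lone pair to share. The phosphine was judged to sit mostly away from the reacting edge, with only a modest steric effect, while its donation tempered activation a little. On that balance the forecaster settled on a moderate barrier and an early to central saddle point, with the step about thermoneutral or mildly uphill. It placed the forming bond well inside the contact distance and had gold already well detached from C3.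

The path itself runs as follows. At the saddle point C3-N5 is 2.26 Å, in the second minimum 1.52 Å, and the forecast of 2.05 Å for C3-N5 at the transition state lay 0.21 Å too short. Au2-C3 passes from 2.29 Å in the first minimum to 2.77 Å in the transition structure and to 3.07 Å in the second minimum, and the guess for Au2-C3 at the saddle, 2.65 Å, turned out 0.12 Å too short. At the saddle point Au2-C1 is 2.11 Å; it is 2.27 Å in the first minimum and 2.06 Å in the second minimum. C1-C3 is 1.23 Å in the first minimum, 1.26 Å in the transition structure and 1.33 Å in the second minimum. At the saddle point the angle Au2-C1-C3 comes to 108°; it is 75° in the first minimum and 128° in the second minimum. At the saddle point the angle P4-Au2-C1 is 175°, in the second minimum 177°. Au2-P4 runs from 2.31 Å through 2.30 Å at the saddle point to 2.32 Å. The drawn end holds gold on C1 and P4 alone, with N5 bearing two hydrogens and the positive charge in the new indole frame.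

OrbMol v2 aims to copy ωB97M-V/def2-TZVPD; a small network taught at that level on like steps corrected the electronic energies. The electronic energies hold no zero-point energy. The measure is gas-phase electronic energy, from the starting minimum. The step passes over a barrier of 19.0 kcal/mol. The path began from one initial conformer. The guess for the barrier, 15.0 kcal/mol, came out 4.0 kcal/mol too low. End minus start comes to 0.8 kcal/mol, and the two count as level.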